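`CC(=O)[C:8]#[N+:6][O-:5].CN(C)[CH:7]=[CH2:3]`

Two bonds have to be made, C8-C3 and O5-C7, and none has to be broken outright, in `CC(=O)[C:8]#[N+:6][O-:5].CN(C)[CH:7]=[CH2:3]>>CC(=O)[C:8]1=[N:6][O:5][C@H:7](N(C)C)[CH2:3]1`. As drawn, from left to right, this step is a 1,3-dipolar cycloaddition of a nitrile oxide to an alkene. One reactant, `CC(=O)[C:8]#[N+:6][O-:5]`, holds a linear-drawn chain of three atoms, C8, N6 and O5, with a triple bond C8-N6; N6 bears a positive formal charge and O5 a negative one. An acetyl group stands on C8. The other reactant, `[CH2:3]=[CH:7]N(C)C`, is an alkene with the double bond C3-C7. C3 is a terminal methylene carbon, and C7 bears one hydrogen and a dimethylamino group. The product, `CC(=O)[C:8]1=[N:6][O:5][C@H:7](N(C)C)[CH2:3]1`, is one neutral molecule that holds every atom of both reactants, and nothing is split off. Its ring has five members, in the sequence O5, N6, C8, C3, C7: the chain supplies three of them and the alkene supplies two. C3-C7 drops to a single bond. C8-N6 is drawn as a double bond in the product, the one multiple bond of the ring. The formal charges on N6 and O5 are absent from the product. C7 is a stereocentre in the product, drawn in one configuration, whereas neither reactant has a stereocentre. A reaction energy here is the product side's energy less the reactant side's, taken between the separate, relaxed molecules of the two sides; throughout this class two molecules become one; the geometries, the harmonic frequencies and the energies all come from one level, B3LYP-D3(BJ)/def2-SVP in the gas phase; free energies are for ideal gases at 298.15 K, each species at 1 atm. A correction of +17.8 kcal/mol leads from this step's reaction energy of -48.1 kcal/mol in electronic energy to -30.3 kcal/mol in free energy. The entropy term alone comes to +15.0 kcal/mol: the product is one molecule where two moved and turned freely, and that motion is now vibration; zero-point energy and thermal enthalpy make up the other +2.8 kcal/mol of the correction. For the 22,021 computed steps of whatever class in which two molecules become one, the largest with 28 non-hydrogen atoms, the corrections have their median at +18.1 kcal/mol; +16.1 kcal/mol to +19.7 kcal/mol holds four in five; without a class to go by, the estimate is the electronic reaction energy plus 18.1 kcal/mol, give or take 2.0 kcal/mol. That margin comes from the classes counted, most of them cycloadditions, and does not hold for every class: many steps that join two molecules add only about 15 kcal/mol. For the 1,539 steps counted in this class alone the correction has a median of +17.3 kcal/mol and spans +15.4 kcal/mol to +18.5 kcal/mol in four cases of five; this step lies inside that range. For a further step of the class: add 17.3 kcal/mol to its electronic reaction energy to obtain the one in free energy; margin 1.9 kcal/mol, that range's farthest reach from its median; it is the correction's spread that the margin measures: how accurate the reaction energy is at this level is another matter. The coarser rule, worked on this step, gives -30.0 kcal/mol where the calculation has -30.3 kcal/mol: 0.3 kcal/mol apart, inside the coarser rule's margin of 2.0 kcal/mol. The class's rule, worked likewise: -48.1 kcal/mol plus 17.3 kcal/mol gives -30.8 kcal/mol, 0.5 kcal/mol from the computed -30.3 kcal/mol, inside the class's margin of 1.9 kcal/mol; on this step the rule by the count of molecules is the closer of the two. This step's electronic reaction energy is better taken from ωB97M-V/def2-TZVP, which on the same geometries gives -55.9 kcal/mol.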